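`[F:2][C:3][F:8].CC(C)(c1cccc(F)c1)[C:9]#[CH:1]`

Carbon C3 of `[F:2][C:3][F:8]` carries two fluorine atoms, F2 and F8, and no other substituent. In `[CH:1]#[C:9]C(C)(C)c1cccc(F)c1` the reacting carbons C1 and C9 are the two ends of a triple bond. C1 bears one hydrogen. C9 is joined to a quaternary carbon, which holds two methyl groups and a phenyl ring with a fluorine atom in the meta position. That carbon is the neighbour of C9 and carries no label; the methyl groups and the ring sit one atom away from the triple bond, and neither end of it bears a heteroatom. The ring fluorine is a different atom from F2 and F8 and stays out of the reacting centre. The reacting atoms are three carbons: C3, C1 and C9.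

The step is written `[F:2][C:3][F:8].CC(C)(c1cccc(F)c1)[C:9]#[CH:1]>>CC(C)(c1cccc(F)c1)[C:9]1=[CH:1][C@@:3]1([F:2])[F:8]`. As drawn, from left to right, this step is an addition of a singlet carbene to an alkyne (a cyclopropene forms). As drawn, C3 ends up bonded to both C1 and C9, so a ring of three carbon atoms closes. Two bonds form, C3-C1 and C3-C9. C1-C9 is drawn triple on the left and double on the right, and it lies in the new ring. Both fluorine atoms remain on C3, the hydrogen remains on C1, and the quaternary carbon remains on C9.

Energies and bond orders lie beyond the drawing and come from the calculation. Barriers are counted from the complex of the two partners; unless something else is named they are given in electronic energy, in the gas phase, at B3LYP-D3(BJ)/def2-SVP. The charges are IAO charges and the bond orders are of Wiberg's kind, in the IAO basis. The atoms to look at along the path are C3, C1 and C9: at 25% of the stretch of the path in which the bonds change the electronic energy at B3LYP-D3(BJ)/def2-SVP in the gas phase is 7.5 kcal/mol above the complex of the two partners, with C3-C1 at 2.68 Å (bond order 0.15), C3-C9 at 2.31 Å (0.15). C3 is the one atom shared by both forming bonds. Where on this stretch does the transition state lie? The transition state comes at 44% of the stretch of the path in which the bonds change. How high is the barrier there? The calculation gives a 10.0 kcal/mol barrier in electronic energy above the complex of the two partners at B3LYP-D3(BJ)/def2-SVP in the gas phase. Beside it stands a 14.9 kcal/mol barrier in electronic energy above the complex of the two partners at ωB97M-V/def2-TZVP//B3LYP-D3(BJ)/def2-SVP in the gas phase. How far have the two forming bonds come at the transition state? The two forming bonds have made 36% of their change in bond order at the transition state, on average: by that measure (under 40% early, over 60% late) it is early; where it lies on the way, in per cent of the stretch, is another measure. The path has a single stage.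

Attention then turns to C3-C1 and C3-C9: at 51% of the stretch of the path in which the bonds change the electronic energy at B3LYP-D3(BJ)/def2-SVP in the gas phase is 8.9 kcal/mol above the complex of the two partners, with C3-C1 at 2.41 Å (bond order 0.47), C3-C9 at 1.82 Å (0.57). At 51% of that stretch the path is not yet at its end: the energy there lies 62.4 kcal/mol above the minimum at the product end of the path. The step has a -53.5 kcal/mol reaction energy in electronic energy between the minima at the two ends of the path at B3LYP-D3(BJ)/def2-SVP in the gas phase.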